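Look at the reactant `C=[C:6]1[C@:7](N)([C:1]#N)[C@:3]1(C)N` as drawn. It is a three-membered carbon ring made of C6, C7 and C3. C6 carries an exocyclic methylene group. C7 carries an amino group and the cyano group, whose carbon is C1. C3 carries a methyl group and a second amino group. Every ring atom thus has a substituent that sits right next to the bonds in play.

The product `C=[C:6]([C:1]#N)/[C:7](N)=[C:3](/C)N` is an open chain. Setting the two drawings side by side gives the bookkeeping. The ring bond C3-C6 breaks. The bond C7-C1 breaks, and the new bond C6-C1 forms, so the cyano group stands on C6 in the product. C7-C3 rises to a double bond, with an amino group at each of its carbons. The four reacting atoms C1, C6, C3 and C7 make up a ring of four at the saddle point.

What would one expect from the drawings alone? A forecaster who saw only the structures expected the amino group on C7 to feed electron density into that carbon as the cyano group departs. It reasoned that the cyano group tolerates negative charge and should therefore bridge easily between C7 and C6. The forecaster argued that the amino and methyl groups on C3 should stabilise whatever charge appears there as the ring bond lengthens. The forecaster concluded that the barrier should come in below that of an unassisted ring cleavage, but that it would be kept up because two single bonds must be broken in one motion. For the geometry, the forecaster thought that opening of the small ring should drive the motion. It expected the ring bond to be largely gone at the saddle point, and it expected the cyano carbon to be only weakly attached to its new partner there.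

Now the picture at the saddle point itself. The calculation gives lengths of 1.53 Å for C7-C1 and 2.26 Å for C3-C6 and 1.70 Å for C6-C1 at the transition state. On the ring bond: the forecast of 2.12 Å for C3-C6 came out 0.14 Å too short, which counts as a hit. On the new bond to the cyano carbon: the forecast of 2.05 Å for C6-C1 came out 0.35 Å too long.

Distances are one gauge of a bond, and bond orders are another. A word on definitions is needed here: by bond order is meant the Wiberg bond order in the IAO basis, by charge the IAO charge, at B3LYP-D3(BJ)/def2-SVP on the data set's geometries. For the ring bond, C3-C6 has made 82% of its change in bond order at the transition state. For the new bond, C6-C1 has made 52% of its change in bond order. For the old bond of the cyano group, C7-C1 has made 22% of its change in bond order. On the ring bond and the new bond: the blind forecast that C3-C6 would be further along than C6-C1 at the transition state holds: C3-C6 is further along than C6-C1 at the transition state. Comparing the two breaking bonds, the bond order of C3-C6 at the transition state, 0.18, is smaller than that of C7-C1, 0.81. The calculation also gives a C7-C3 bond order of 1.00 at the transition state.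

Where does the charge sit in this four-atom arrangement? The calculation puts a charge of 0.26 e on C3 and a charge of -0.21 e on C6. The cyano carbon and its old partner show a charge of 0.08 e on C1 and a charge of 0.08 e on C7.

Does the saddle point look like either side? As the calculation has it, on average the three forming and breaking bonds stand at 52% of their change in bond order, and the transition state is central.

That leaves the energies, and a convention comes with them: unless something else is named, an energy here is an electronic energy at B3LYP-D3/TZVP in the gas phase, and a barrier is counted from the reactant as the data set optimised it on its own. The energies are the RGD1 data set's own, at B3LYP-D3/TZVP; the set assigned the saddle point to this reaction with a trained classifier and reports no path followed from it at a DFT level; bond orders and charges are ours, at B3LYP-D3(BJ)/def2-SVP on the data set's geometries. The data set lists this step in the opposite direction: the side told here as the reactant is the one that it lists as the product, and the barrier told here is counted from the data set's own energies of the saddle point and of that side.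

How high is the climb? The calculation gives a 62.7 kcal/mol barrier in electronic energy at B3LYP-D3/TZVP in the gas phase (above the reactant as the data set optimised it on its own). On the barrier: the blind forecast of 31.0 kcal/mol for the barrier in electronic energy at B3LYP-D3/TZVP in the gas phase (above the reactant as the data set optimised it on its own) came out 31.7 kcal/mol too low.

How do the two sides compare? The calculation gives a -30.4 kcal/mol reaction energy in electronic energy at B3LYP-D3/TZVP in the gas phase (between the molecules of the two sides, each as the data set optimised it on its own). For the way back, from the open chain to the ring, the calculation gives a reverse barrier of 93.1 kcal/mol in electronic energy at B3LYP-D3/TZVP in the gas phase (above the product as the data set optimised it on its own).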